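In `CO[C:11]1=[CH:6][C@H:8]2[C:1](=O)[O:5][C@@H:9]1[C:7](Br)=[C:2]2C>>CO[c:11]1[cH:6][cH:8][c:2](C)[c:7](Br)[cH:9]1.O=[C:1]=[O:5]` the bonds that have to break are C8-C1 and C9-O5, and no bond has to be made between atoms that start apart. As drawn, from left to right, this step is a retro-Diels-Alder loss of carbon dioxide from the bicyclic adduct of a 2-pyrone and an alkyne. The reactant `CO[C:11]1=[CH:6][C@H:8]2[C:1](=O)[O:5][C@@H:9]1[C:7](Br)=[C:2]2C` is a bicycle with C8 and C9 as its bridgeheads, each bearing one hydrogen, and three bridges of two atoms join them. One bridge is the lactone link: C1 carries the carbonyl oxygen and is bonded to C8, and O5 is bonded to C9. Another is the double bond C6-C11, with a hydrogen on C6, which is joined to C8, and the methoxy group on C11, which is joined to C9. The remaining bridge is the double bond C2-C7, with a methyl group on C2, which is joined to C8, and a bromine atom on C7, which is joined to C9. C1 and O5 leave as `O=[C:1]=[O:5]`, and O5-C1 rises to a double bond. The new ring in `CO[c:11]1[cH:6][cH:8][c:2](C)[c:7](Br)[cH:9]1` is a benzene ring, in which C8-C6, C8-C2, C11-C9 and C9-C7 gain double-bond character. C8 and C9 now bear only ring carbons and their hydrogen. On geometries from B3LYP-D3(BJ)/def2-SVP throughout: electronic energies in the gas phase, with barriers from the reactant at its lowest located minimum. This step's barrier is 18.2 kcal/mol at B3LYP/def2-SVP and 17.8 kcal/mol at B3LYP-D3(BJ)/def2-SVP: it moves by -0.4 kcal/mol. Eight of ten of the 357 steps of its class computed alike show a move between -0.7 kcal/mol and -0.1 kcal/mol, with a median of -0.4 kcal/mol: this step lies inside that span. For a next step of this class computed alike, add the class's median to its barrier at B3LYP/def2-SVP and allow 0.3 kcal/mol either way for the barrier at B3LYP-D3(BJ)/def2-SVP: the sum lay that near in eight of ten or more of the steps counted. Left as it stands, this step's 18.2 kcal/mol at B3LYP/def2-SVP lies 0.4 kcal/mol from its barrier at B3LYP-D3(BJ)/def2-SVP; once the median is added the distance is 0.0 kcal/mol (the sum: 17.8 kcal/mol): within the allowance. This step is one of the 357 steps counted.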